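Which groups sit at the reacting atoms? The nitrile ylide `[CH2-:2][N+:6]#[C:3]C` carries a methyl group on C3 and has an unsubstituted methylene end at C2. N6, between them, bears the formal positive charge, and C2 bears the formal negative charge. The alkene `[CH2:9]=[CH:4]SC` carries a methylthio group on C4, and C9 is its unsubstituted methylene end.

The reaction as drawn is `C[C:3]#[N+:6][CH2-:2].CS[CH:4]=[CH2:9]>>CS[C@@H:4]1[CH2:2][N:6]=[C:3](C)[CH2:9]1`. The step drawn here, read from left to right, is a 1,3-dipolar cycloaddition of a nitrile ylide to an alkene.

Which bonds change? C3-C9 forms and C2-C4 forms. C9-C4 drops to a single bond. The triple bond at N6 is drawn as a double bond in the product, and neither formal charge remains.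

What ring results? The product is a five-membered ring of four carbons and one nitrogen. C4 is drawn as a stereocentre.

The level is B3LYP-D3(BJ)/def2-SVP throughout, and the kind of energy is electronic; as its zero a barrier has the separated molecules; the structures are the gas-phase ones throughout, and a solvent model is laid on them in single-point calculations.

This step's barrier is 5.8 kcal/mol in the gas phase and 7.4 kcal/mol in a conductor-like polarizable continuum model of acetonitrile, and the shift is +1.6 kcal/mol.

In the class as counted, 166 steps, the same change of medium shifts the barrier by +1.8 kcal/mol in the median, and by +0.8 kcal/mol to +2.7 kcal/mol in eight of ten; this step is one of the counted; it lies within that span.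

Where a further step of this class comes in, its barrier in the gas phase plus 1.8 kcal/mol stands for the one in the conductor-like model of acetonitrile; the margin on that is 1.0 kcal/mol, the span's greatest distance from the median; the margin tells how well the one medium's barrier can stand in for the other's, nothing on the continuum model's accuracy; at 1.0 kcal/mol the margin is over half of the median's 1.8 kcal/mol: the rule says which way the barrier shifts rather than how far.

With this step's own numbers the rule reads 5.8 kcal/mol plus 1.8 kcal/mol, or 7.6 kcal/mol, and the calculation in the conductor-like model of acetonitrile has 7.4 kcal/mol, a distance of 0.2 kcal/mol, inside the margin; with nothing added the gap would be 1.6 kcal/mol.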